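`O[c:8]1[n-:5][c+:2](O)[nH:7][cH:1]1`

Let us draw the ring of atoms in which the bonds change: C2, N7, C1, C8 and N5, five atoms, and at the saddle point these reacting atoms form a ring of five. The starting structure is `O[c:8]1[n-:5][c+:2](O)[nH:7][cH:1]1`. C2 carries a hydroxyl group and a formal positive charge, and it is bonded to N7 on one side and to N5 on the other. N5 carries the formal negative charge. C8 bears the second hydroxyl group, and C1 has one hydrogen.

Now we look across the arrow at `[H]/[N:7]=[CH:1]\[C:8](O)=[N+:5]=[C-:2]O`. The chain is open. C2-N7 breaks, and that is the only bond that is cut. C2 stays attached to N5 and now carries the formal negative charge, while N5 carries the positive one. N7 keeps its hydrogen and ends up as the terminus of the chain.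

So we have one bond to cut and a shuffle of formal charges along the remaining atoms. How high is the climb to the point where the ring opens? And how far does that number move when we keep our structures and change the level at which we evaluate them? Where does the open chain lie against the closed reactant?

We need a convention before any number goes on the board: the level is B3LYP-D3(BJ)/def2-SVP in the gas phase and the energies are given in electronic energy, unless something else is named; a barrier is counted from the minimum at the reactant end of the path.

We begin with the climb, level by level, and the calculation gives the following: the barrier in electronic energy above the minimum at the reactant end of the path in the gas phase, always with the saddle point and the minima on both sides as optimised at B3LYP-D3(BJ)/def2-SVP, comes to 73.5 kcal/mol at B3LYP-D3(BJ)/def2-SVP, 74.1 kcal/mol at B3LYP/def2-SVP, 79.1 kcal/mol at M06-2X/def2-TZVP and 76.9 kcal/mol at ωB97M-V/def2-TZVP.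

Next we turn to the open chain at the other end. At the geometry's own level the calculation gives a 60.8 kcal/mol reaction energy in electronic energy between the minima at the two ends of the path at B3LYP-D3(BJ)/def2-SVP in the gas phase. With the dispersion term left out we get a 61.1 kcal/mol reaction energy in electronic energy between the minima at the two ends of the path at B3LYP/def2-SVP//B3LYP-D3(BJ)/def2-SVP in the gas phase. The third level gives a 64.8 kcal/mol reaction energy in electronic energy between the minima at the two ends of the path at M06-2X/def2-TZVP//B3LYP-D3(BJ)/def2-SVP in the gas phase. The fourth gives a 62.6 kcal/mol reaction energy in electronic energy between the minima at the two ends of the path at ωB97M-V/def2-TZVP//B3LYP-D3(BJ)/def2-SVP in the gas phase.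

Now we write the shifts of the climb against the geometry's own level, in the same order. According to the calculation, in electronic energy in the gas phase, the change from B3LYP-D3(BJ)/def2-SVP to B3LYP/def2-SVP//B3LYP-D3(BJ)/def2-SVP moves the barrier, counted from the minimum at the reactant end of the path, by 0.7 kcal/mol, which counts as about the same. Going on, in electronic energy in the gas phase, the change from B3LYP-D3(BJ)/def2-SVP to M06-2X/def2-TZVP//B3LYP-D3(BJ)/def2-SVP raises the barrier, counted from the minimum at the reactant end of the path, by 5.7 kcal/mol. And for the remaining level, in electronic energy in the gas phase, the change from B3LYP-D3(BJ)/def2-SVP to ωB97M-V/def2-TZVP//B3LYP-D3(BJ)/def2-SVP raises the barrier, counted from the minimum at the reactant end of the path, by 3.5 kcal/mol.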